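The ring of `[CH:3]1=[CH:8][C@@H:7](c2ccccn2)[N:5]=[N:9][CH2:6]1` has six atoms, and two of them are nitrogens joined by a double bond. C7 carries the pyridine ring, attached through the ring carbon next to the pyridine nitrogen, and is bonded to N5 and C8. N9 is bonded to C6, a methylene carbon with no substituent. C8 and C3 share the carbon-carbon double bond of the ring. In this step C7-N5 and C6-N9 break, and the two nitrogens leave as `N#N`. C7-C8 and C3-C6 rise to double bonds, C8-C3 drops to a single bond, and `C=C/C=C\c1ccccn1` remains.

What has to be known before a barrier for this step can be quoted? First, where the geometries come from: the saddle point and the minima on both sides were optimised at B3LYP-D3(BJ)/def2-SVP, and each further level is a single point on those geometries. Second, how far does the barrier differ from level to level? Energies are given in electronic energy at B3LYP-D3(BJ)/def2-SVP in the gas phase, unless something else is named, and a barrier is counted from the reactant at its lowest located minimum.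

Start with a change of basis set and functional name kept: what does B3LYP-D3(BJ)/6-31G(d) do? In electronic energy in the gas phase, the change from B3LYP-D3(BJ)/def2-SVP to B3LYP-D3(BJ)/6-31G(d)//B3LYP-D3(BJ)/def2-SVP moves the barrier, counted from the reactant at its lowest located minimum, by 0.7 kcal/mol, which counts as about the same. What of PBE0-D3(BJ)/def2-SVP? In electronic energy in the gas phase, the change from B3LYP-D3(BJ)/def2-SVP to PBE0-D3(BJ)/def2-SVP//B3LYP-D3(BJ)/def2-SVP raises the barrier, counted from the reactant at its lowest located minimum, by 4.5 kcal/mol. And PBE0-D3(BJ)/def2-TZVP? In electronic energy in the gas phase, the change from B3LYP-D3(BJ)/def2-SVP to PBE0-D3(BJ)/def2-TZVP//B3LYP-D3(BJ)/def2-SVP raises the barrier, counted from the reactant at its lowest located minimum, by 3.8 kcal/mol. Two levels remain to be tested. What of M06-2X/def2-TZVP? In electronic energy in the gas phase, the change from B3LYP-D3(BJ)/def2-SVP to M06-2X/def2-TZVP//B3LYP-D3(BJ)/def2-SVP raises the barrier, counted from the reactant at its lowest located minimum, by 5.2 kcal/mol. And ωB97M-V/def2-TZVP? In electronic energy in the gas phase, the change from B3LYP-D3(BJ)/def2-SVP to ωB97M-V/def2-TZVP//B3LYP-D3(BJ)/def2-SVP raises the barrier, counted from the reactant at its lowest located minimum, by 6.6 kcal/mol.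

Those are differences, and a careful reader still asks for the barriers themselves. The calculation starts from a 9.3 kcal/mol barrier in electronic energy above the reactant at its lowest located minimum at B3LYP-D3(BJ)/def2-SVP in the gas phase. The first single point yields an 8.5 kcal/mol barrier in electronic energy above the reactant at its lowest located minimum at B3LYP-D3(BJ)/6-31G(d)//B3LYP-D3(BJ)/def2-SVP in the gas phase. Next comes a 13.8 kcal/mol barrier in electronic energy above the reactant at its lowest located minimum at PBE0-D3(BJ)/def2-SVP//B3LYP-D3(BJ)/def2-SVP in the gas phase. The following single point has a 13.1 kcal/mol barrier in electronic energy above the reactant at its lowest located minimum at PBE0-D3(BJ)/def2-TZVP//B3LYP-D3(BJ)/def2-SVP in the gas phase. Then stands a 14.4 kcal/mol barrier in electronic energy above the reactant at its lowest located minimum at M06-2X/def2-TZVP//B3LYP-D3(BJ)/def2-SVP in the gas phase. The series closes with a 15.9 kcal/mol barrier in electronic energy above the reactant at its lowest located minimum at ωB97M-V/def2-TZVP//B3LYP-D3(BJ)/def2-SVP in the gas phase.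

What separates the ring from the diene and the nitrogen molecule? The starting entry here is a reaction energy of -35.8 kcal/mol in electronic energy between the separate, relaxed molecules of the two sides at B3LYP-D3(BJ)/def2-SVP in the gas phase. The first single point yields a reaction energy of -34.8 kcal/mol in electronic energy between the separate, relaxed molecules of the two sides at B3LYP-D3(BJ)/6-31G(d)//B3LYP-D3(BJ)/def2-SVP in the gas phase. Next comes a reaction energy of -27.3 kcal/mol in electronic energy between the separate, relaxed molecules of the two sides at PBE0-D3(BJ)/def2-SVP//B3LYP-D3(BJ)/def2-SVP in the gas phase. The following single point has a reaction energy of -31.4 kcal/mol in electronic energy between the separate, relaxed molecules of the two sides at PBE0-D3(BJ)/def2-TZVP//B3LYP-D3(BJ)/def2-SVP in the gas phase. Then stands a reaction energy of -39.1 kcal/mol in electronic energy between the separate, relaxed molecules of the two sides at M06-2X/def2-TZVP//B3LYP-D3(BJ)/def2-SVP in the gas phase. The series closes with a reaction energy of -37.5 kcal/mol in electronic energy between the separate, relaxed molecules of the two sides at ωB97M-V/def2-TZVP//B3LYP-D3(BJ)/def2-SVP in the gas phase.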